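`Br[C:4](=[CH2:9])[CH:7]=[O:8].C1[CH:1]=[CH:2]1`

Can you find the bonds to be made, C9-C1 and O8-C2, and any to be broken, in this reaction? `Br[C:4](=[CH2:9])[CH:7]=[O:8].C1[CH:1]=[CH:2]1>>Br[C:4]1=[CH:7][O:8][C@H:2]2C[C@H:1]2[CH2:9]1`

The step drawn here, read from left to right, is a hetero-Diels-Alder reaction of a heterodiene with an alkene.

What stands on the left? `[CH2:9]=[C:4](Br)[CH:7]=[O:8]` is the heterodiene, an aldehyde with C7 as its carbonyl carbon, bearing one hydrogen, and O8 as its oxygen. C7 is joined to C4, which carries bromine, and C4 is double-bonded to the methylene end C9. `[CH:2]1=[CH:1]C1` is the alkene, cyclopropene: a three-membered ring with a hydrogen on each of C1 and C2 and a methylene group as its third member.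

What do you do to them? You join C9 to C1 and O8 to C2, and no bond has to break outright. C9-C4, C7-O8 and C1-C2 each drops to a single bond, and C4-C7 rises to a double bond.

And on the right? `Br[C:4]1=[CH:7][O:8][C@H:2]2C[C@H:1]2[CH2:9]1` is one molecule, with a six-membered ring of O8, C7, C4, C9, C1 and C2, fused along C1-C2 to a three-membered ring.

The two levels differ in how the energy is computed, not in the structures: the geometries are those of B3LYP-D3(BJ)/def2-SVP; by reaction energy is meant the difference between the separate, relaxed molecules of the two sides; the comparison is of electronic energies in the gas phase. At B3LYP/def2-SVP this step's reaction energy is -52.6 kcal/mol; at B3LYP-D3(BJ)/def2-SVP it is -58.2 kcal/mol; that is a shift of -5.6 kcal/mol. For this class (174 counted steps), the median shift is -6.8 kcal/mol, with eight of ten between -8.8 kcal/mol and -5.6 kcal/mol; this step is among those counted and lies at the upper end of that span. On a further step of the class, its reaction energy at B3LYP/def2-SVP less 6.8 kcal/mol stands for the one at B3LYP-D3(BJ)/def2-SVP, usually to within 2.0 kcal/mol (how far that span reaches from its median); such a margin covers the move from one level to the other and says nothing of the error left at the second. For this step the rule yields -52.6 kcal/mol less 6.8 kcal/mol, that is -59.4 kcal/mol; at B3LYP-D3(BJ)/def2-SVP the calculation gives -58.2 kcal/mol, 1.2 kcal/mol away, inside the margin.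

How often such an estimate holds was counted on some computed cases of the class; for further cases it may hold less often.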